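`Cc1ccc(-[c:1]2[n:9][s:2][c:4](=O)[o:6]2)o1`

Start with the five-membered ring and read it atom by atom. C1 carries a furan ring, and that furan bears a methyl group. C1 is also bonded to N9 and to O6. N9 is bonded to S2, S2 to C4, and C4 back to O6, so the ring closes. C4 carries a carbonyl oxygen outside the ring. You therefore have C4 between sulfur and oxygen, and C1 between nitrogen and oxygen.

Here is the step as drawn: `Cc1ccc(-[c:1]2[n:9][s:2][c:4](=O)[o:6]2)o1>>Cc1ccc([C:1]#[N+:9][S-:2])o1.O=[C:4]=[O:6]`.

As drawn, from left to right, this step is a loss of carbon dioxide from a 1,3,4-oxathiazol-2-one to a nitrile sulfide.

Two bonds break, C1-O6 and S2-C4. C4 leaves with both its oxygens as carbon dioxide, and C4-O6 rises to a double bond. The furan stays on C1, C1 keeps N9 as C1-N9 rises to a triple bond, and N9 keeps S2.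

What does it cost to reach the saddle point between these two ends? And when somebody quotes you "the barrier", which number do they mean? Let us fix the convention.

The level is ωB97M-V/def2-TZVP//B3LYP-D3(BJ)/def2-SVP in the gas phase and the energies are given in electronic energy, unless something else is named; a barrier is counted from the reactant at its lowest located minimum.

So how high is the saddle point? The calculation finds a barrier of 42.3 kcal/mol in electronic energy above the reactant at its lowest located minimum at ωB97M-V/def2-TZVP//B3LYP-D3(BJ)/def2-SVP in the gas phase. Keep that as your reference.

Now walk through the other kinds of energy, one at a time. Zero-point energy brings you to a barrier of 40.1 kcal/mol in electronic energy with zero-point energy above the reactant at its lowest located minimum at ωB97M-V/def2-TZVP//B3LYP-D3(BJ)/def2-SVP in the gas phase. Take enthalpy next and you have a barrier of 40.7 kcal/mol in enthalpy above the reactant at its lowest located minimum at ωB97M-V/def2-TZVP//B3LYP-D3(BJ)/def2-SVP in the gas phase. What about free energy? The harmonic treatment gives a barrier of 38.6 kcal/mol in free energy (harmonic, 1 atm) above the reactant at its lowest located minimum at ωB97M-V/def2-TZVP//B3LYP-D3(BJ)/def2-SVP in the gas phase.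

And the soft vibrations? The treatment of low modes after Grimme places the entropy of each vibration between that of a harmonic oscillator and that of a free rotor, the softer the vibration the closer to the rotor, while zero-point energy and enthalpy stay harmonic. With that treatment you get a barrier of 39.2 kcal/mol in free energy (low modes after Grimme, 1 atm) above the reactant at its lowest located minimum at ωB97M-V/def2-TZVP//B3LYP-D3(BJ)/def2-SVP in the gas phase.

One choice remains, the standard state. The harmonic treatment now gives a barrier of 38.6 kcal/mol in free energy (harmonic, 1 M) above the reactant at its lowest located minimum at ωB97M-V/def2-TZVP//B3LYP-D3(BJ)/def2-SVP in the gas phase. Low modes after Grimme give a barrier of 39.2 kcal/mol in free energy (low modes after Grimme, 1 M) above the reactant at its lowest located minimum at ωB97M-V/def2-TZVP//B3LYP-D3(BJ)/def2-SVP in the gas phase.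

Where does the step lead?

The step has a reaction energy in electronic energy between the minima at the two ends of the path at ωB97M-V/def2-TZVP//B3LYP-D3(BJ)/def2-SVP in the gas phase that comes to 17.5 kcal/mol.

The path has a reaction energy in electronic energy between the minima at the two ends of the path at B3LYP-D3(BJ)/def2-SVP in the gas phase that comes to 7.6 kcal/mol.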